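`COC[C:9]1=[CH:1][C@H:5](c2ccccc2)[S:7](=O)(=O)[CH2:2]1`

Phenyl on C5, a methoxymethyl group on C9, two hydrogens on C2: those are the groups on and next to the reacting atoms in `COC[C:9]1=[CH:1][C@H:5](c2ccccc2)[S:7](=O)(=O)[CH2:2]1>>COC[C:9](/[CH:1]=[CH:5]/c1ccccc1)=[CH2:2].O=[S:7]=O`. The core of the starting molecule is a single ring with one unsaturated carbon pair and a sulfur in it. The ring has five atoms, four carbons and one sulfur. S7 carries two oxo oxygens and is bonded to two ring carbons, C5 and C2. C5 is the one stereocentre, and besides phenyl and S7 it bears a hydrogen and is bonded to C1. C1 carries one hydrogen and shares the ring's double bond with C9. C9 closes the ring through its single bond to C2.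

Now the changes. C5-S7 breaks and C2-S7 breaks in the same step, and S7 leaves with its two oxygens as sulfur dioxide. The other product is an open-chain diene: C5-C1 rises to a double bond, C9-C2 rises to a double bond, and C1-C9 drops to a single bond. C2 is now a methylene end. C5 has lost its stereocentre and bears phenyl and one hydrogen, with phenyl and C9 drawn trans across the new double bond.

36 reactions that we have computed ourselves make up a card (the numbers of one class's reactions, counted together) of this reaction's class: each is, as drawn, a cheletropic loss of sulfur dioxide from a 3-sulfolene to a diene; these reactions all start from a 2-methyl-3-sulfolene with a group at position 3, or a 2-phenyl-3-sulfolene with a group at position 3 or 4; where a reaction has more than one path, the card counts the one that forms the new stereogenic double bond in the (E) form. At ωB97M-V/def2-TZVP//B3LYP-D3(BJ)/def2-SVP in the gas phase, all energies are electronic; a barrier counts from the minimum at the reactant end of the path. From 29.6 kcal/mol to 38.4 kcal/mol run the middle eight tenths of the card's barriers; the median of all is 36.9 kcal/mol. Tried on its own members, each left out in turn, the median of the others misses the calculated barrier by 2.7 kcal/mol on the mean; 53% of these estimates lie within two kcal/mol. Without this reaction in the count the card's median, its estimate, is 36.9 kcal/mol. 27.7 kcal/mol is the barrier from this reaction's own calculation. This reaction's barrier falls under the lower end of the span of eight of ten of the card's barriers. 9.2 kcal/mol too high: so the estimate came out, a miss larger than the card's mean error of 2.7 kcal/mol. The two breaking bonds go by length on the card: the shorter of each reaction with the shorter ones, the longer with the longer; at the saddle point, the card has the shorter breaking bond (C2-S7 here) between 2.13 Å and 2.29 Å in eight of ten reactions and estimates 2.22 Å; calculated: 2.11 Å; the card has the longer breaking bond (C5-S7 here) between 2.41 Å and 2.49 Å in eight of ten reactions and estimates 2.44 Å; calculated: 2.46 Å.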